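`CO[C:3]1(C)[CH2:8][C:6](=O)[CH2:2]1>>CO[C:3](C)=[CH2:2].O=[C:6]=[CH2:8]`

`C[C:3]1(Oc2ccccc2)[CH2:8][C:6](=O)[CH2:2]1>>C[C:3](Oc1ccccc1)=[CH2:2].O=[C:6]=[CH2:8]`

The pair shown is made of two reactions of a single class: each time, from left to right as drawn, a [2+2] cycloreversion of a cyclobutanone to a ketene and an alkene.

The single change between the two structures is the group on C3: the methoxy member carries a methoxy group there, the phenoxy member a phenoxy group. On the left-hand side of each reaction stands one molecule, a cyclobutanone with a ring of four carbon atoms. The ring runs from C3 through C8, C6 and C2 back to C3, and C6 is the carbonyl carbon. On the right-hand side stand two molecules, a ketene and an alkene, and the ring is gone. For both members the account of bonds is the same. C8-C3 breaks and C2-C6 breaks. C8-C6 rises to a double bond, in the ketene, and C3-C2 rises to a double bond, in the alkene. The changed group stands on C3, an atom whose bonds change, on both sides of each reaction. In the cyclobutanone its oxygen is bonded to the ring atom C3, and in the alkene that oxygen is bonded to C3 at one end of the new double bond. The ketene holds no part of the changed group and is the same molecule for both members.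

Lower means more negative or less positive, and a lower member is named only where the two differ by more than 1.0 kcal/mol; the same structures, optimised at B3LYP-D3(BJ)/def2-SVP, are used for both kinds of energy, and the harmonic frequencies come from that level; the level B3LYP-D3(BJ)/def2-SVP and the gas phase are common to the four reaction energies; for both members the reaction energy is taken between the separate, relaxed molecules of the two sides, right-hand side less left-hand side; each free energy is that of ideal gases at 1 atm and 298.15 K; where one molecule becomes two, vibration is traded for the free motion of a further molecule, and the entropy so gained puts the reaction energy in free energy below the electronic one.

In electronic energy the methoxy member shows a reaction energy of 20.7 kcal/mol, the phenoxy member one of 24.0 kcal/mol: a difference of 3.3 kcal/mol, and the methoxy member lies lower.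

Taken in free energy, the reaction energy is 4.7 kcal/mol in the methoxy member's case and 6.6 kcal/mol in the phenoxy member's; the two differ by 1.9 kcal/mol, with the methoxy member the lower.

The phenoxy member's reaction energy less the methoxy member's equals the energy of an exchange on paper, in which the phenoxy member's reaction runs forwards and the methoxy member's backwards.

As the kind of energy changes, the methoxy member's reaction energy shifts by -16.0 kcal/mol, the phenoxy member's by -17.4 kcal/mol; with its sign, the difference is +3.3 kcal/mol before and +1.9 kcal/mol after the change, 1.4 kcal/mol apart.

In this class, where 49 pairs of 48 reactions are counted, a pair's difference changes by a median of 0.4 kcal/mol, against 16.2 kcal/mol for a reaction energy alone, both as sizes; in eight pairs out of ten the change is 0.7 kcal/mol or less; 38 pairs can be ranked in electronic energy, and in free energy the ranking is unchanged in 38, reversed in none and lost, as too close, in none; this pair was itself counted for the class.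

For a pair of the class that was not counted, take the difference in free energy to be its value in electronic energy: within 0.7 kcal/mol of that value eight times out of ten; in 38 of the 38 ranked pairs the lower member stays the same; single reaction energies are shifted at least twice as much, 16.2 kcal/mol against 0.4 kcal/mol in the median; agreement between the two settings is counted; the accuracy of the harmonic treatment is a separate matter.

In this pair the difference changes by 1.4 kcal/mol, outside the rule's 0.7 kcal/mol; the methoxy member stays the lower member, in electronic energy and in free energy.

How often such an estimate holds was counted on some computed cases of the class; for further cases it may hold less often.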